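`O=C(C(F)(F)F)[C@@H:7]1[CH:1]=[CH:4][CH2:3][O:9][S@@:8]1=O`

The trifluoroacetyl group sits on C7 of the ring in `O=C(C(F)(F)F)[C@@H:7]1[CH:1]=[CH:4][CH2:3][O:9][S@@:8]1=O>>O=C(C(F)(F)F)/[CH:7]=[CH:1]\[CH:4]=[CH2:3].O=[S:8]=[O:9]`. C7 is bonded to C1 and to S8; S8 carries a doubly bonded oxygen and is bonded to O9, and O9 is bonded to the methylene carbon C3. C1 and C4 are joined by the ring's double bond. The step drawn here, read from left to right, is a retro-hetero-Diels-Alder loss of sulfur dioxide from a sultine to a diene. C7-S8 and C3-O9 break in this step, C7-C1, C4-C3 and S8-O9 rise to double bonds, and C1-C4 drops to a single bond.

From these structures the forecaster reasoned that the trifluoroacetyl group would help the step. As C7-S8 stretched, C7 should begin to conjugate with the neighbouring carbonyl, and that should lower the transition state. Sulfur dioxide was expected to be an excellent leaving fragment. The barrier was expected to come from the partial loss of two sigma bonds before the pi stabilization of the products could develop. The forecaster thought that the reaction energy would rest on a trade of two sigma bonds for pi bonds. The conjugated dienone should gain stabilization, and its cis substituent pattern should cost a little. The forecaster concluded that the extrusion would be uphill in electronic energy.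

The level is ωB97M-V/def2-TZVP//B3LYP-D3(BJ)/def2-SVP in the gas phase and the energies are given in electronic energy, unless something else is named; a barrier is counted from the reactant at its lowest located minimum. The transition state computed for this step is the exo one. The calculation gives a 24.2 kcal/mol barrier in electronic energy above the reactant at its lowest located minimum at ωB97M-V/def2-TZVP//B3LYP-D3(BJ)/def2-SVP in the gas phase. The blind forecast of 27.0 kcal/mol for the barrier in electronic energy above the reactant at its lowest located minimum at ωB97M-V/def2-TZVP//B3LYP-D3(BJ)/def2-SVP in the gas phase was 2.8 kcal/mol too high.

The count can also begin where the path itself begins, and the same saddle point then carries a 22.9 kcal/mol barrier in electronic energy above the minimum at the reactant end of the path at ωB97M-V/def2-TZVP//B3LYP-D3(BJ)/def2-SVP in the gas phase.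

The level of theory comes next. Keeping the structures of the saddle point and of the minima on both sides as B3LYP-D3(BJ)/def2-SVP gave them, the barrier in electronic energy above the reactant at its lowest located minimum in the gas phase is 16.9 kcal/mol at B3LYP-D3(BJ)/def2-SVP, 13.9 kcal/mol at B3LYP-D3(BJ)/def2-TZVP, 24.5 kcal/mol at M06-2X/def2-TZVP, 23.3 kcal/mol at ωB97X-D/def2-TZVP and 24.2 kcal/mol at ωB97M-V/def2-TZVP. Each of the other levels can be set beside the one that made the geometries. Set against B3LYP-D3(BJ)/def2-SVP, B3LYP-D3(BJ)/def2-TZVP//B3LYP-D3(BJ)/def2-SVP lowers the barrier, counted from the reactant at its lowest located minimum, by 3.0 kcal/mol, both in electronic energy in the gas phase. Two further levels take the same comparison. Set against B3LYP-D3(BJ)/def2-SVP, M06-2X/def2-TZVP//B3LYP-D3(BJ)/def2-SVP raises the barrier, counted from the reactant at its lowest located minimum, by 7.6 kcal/mol, both in electronic energy in the gas phase. Set against B3LYP-D3(BJ)/def2-SVP, ωB97X-D/def2-TZVP//B3LYP-D3(BJ)/def2-SVP raises the barrier, counted from the reactant at its lowest located minimum, by 6.4 kcal/mol, both in electronic energy in the gas phase.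

One last comparison closes the account of the barrier. First, going from the gas phase to a conductor-like polarizable continuum model of acetonitrile at B3LYP-D3(BJ)/def2-SVP, in electronic energy, moves the barrier, counted from the reactant at its lowest located minimum, by 0.4 kcal/mol, which counts as about the same, and going from the gas phase to the SMD (solvation model based on density) continuum model of acetonitrile at B3LYP-D3(BJ)/def2-SVP, in electronic energy, moves the barrier, counted from the reactant at its lowest located minimum, by 0.4 kcal/mol, which counts as about the same. Then, going from the gas phase to a conductor-like polarizable continuum model of toluene at B3LYP-D3(BJ)/def2-SVP, in electronic energy, moves the barrier, counted from the reactant at its lowest located minimum, by 0.3 kcal/mol, which counts as about the same, and going from the gas phase to the SMD (solvation model based on density) continuum model of toluene at B3LYP-D3(BJ)/def2-SVP, in electronic energy, moves the barrier, counted from the reactant at its lowest located minimum, by 0.1 kcal/mol, which counts as about the same.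

The step closes with a reaction energy of 2.5 kcal/mol in electronic energy between the minima at the two ends of the path at ωB97M-V/def2-TZVP//B3LYP-D3(BJ)/def2-SVP in the gas phase. It also has a reaction energy of 3.9 kcal/mol in electronic energy between the minima at the two ends of the path at B3LYP-D3(BJ)/def2-SVP in the gas phase. The products show a reaction energy of 2.7 kcal/mol in electronic energy between the separate, relaxed molecules of the two sides at ωB97M-V/def2-TZVP//B3LYP-D3(BJ)/def2-SVP in the gas phase. The blind forecast of 6.0 kcal/mol for the reaction energy in electronic energy between the separate, relaxed molecules of the two sides at ωB97M-V/def2-TZVP//B3LYP-D3(BJ)/def2-SVP in the gas phase was 3.3 kcal/mol too high.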